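The bonds of this step change in a ring of five reacting atoms at the saddle point, and the reaction as drawn names its non-hydrogen members: `C/[C:7](N)=[NH+:5]/[C-:9](C)C.O[CH3:3]>>C[CH:7](N)[NH:5][C:9](C)(C)[CH2:3]O`. Reading the labels, the ring holds C7, N5, C9 and C3; it is completed by H3, a hydrogen that starts on C3.

What must happen to these atoms? In `C/[C:7](N)=[NH+:5]/[C-:9](C)C`, N5 bears a formal positive charge and C9 a formal negative one, C9 carries two methyl groups, and C7 carries a methyl group and an amino group. In `[CH3:3]O`, C3 carries the hydroxyl group and H3. The product is `C[CH:7](N)[NH:5][C:9](C)(C)[CH2:3]O`. Reading across the arrow, C9-C3 forms, C7-H3 forms and C3-H3 breaks. C7-N5 drops to a single bond. The hydroxyl group stays on C3.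

Where does the geometry of this step come from? The saddle point and the minima on both sides were optimised at B3LYP-D3(BJ)/def2-SVP. Every other level named below is a single point on those structures.

How high is the barrier at the geometry's own level? Barriers are counted from the separated molecules; unless something else is named they are given in electronic energy, in the gas phase, at B3LYP-D3(BJ)/def2-SVP. For this step the calculation gives a barrier of 24.2 kcal/mol in electronic energy above the separated molecules at B3LYP-D3(BJ)/def2-SVP in the gas phase.

What number does a single point at M06-2X/def2-TZVP give for this saddle point? The result is a barrier of 31.0 kcal/mol in electronic energy above the separated molecules at M06-2X/def2-TZVP//B3LYP-D3(BJ)/def2-SVP in the gas phase. In electronic energy in the gas phase, the change from B3LYP-D3(BJ)/def2-SVP to M06-2X/def2-TZVP//B3LYP-D3(BJ)/def2-SVP raises the barrier, counted from the separated molecules, by 6.8 kcal/mol.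

And what does a single point at ωB97M-V/def2-TZVP give? This calculation arrives at a barrier of 30.5 kcal/mol in electronic energy above the separated molecules at ωB97M-V/def2-TZVP//B3LYP-D3(BJ)/def2-SVP in the gas phase. In electronic energy in the gas phase, the change from B3LYP-D3(BJ)/def2-SVP to ωB97M-V/def2-TZVP//B3LYP-D3(BJ)/def2-SVP raises the barrier, counted from the separated molecules, by 6.3 kcal/mol.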